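Reading the drawing: `COC(=O)[C:1]#[N+:9][N-:6]C.C1CC1[N:5]=[CH2:8]>>COC(=O)[C:1]1=[N:9][N:6](C)[CH2:8][N:5]1C1CC1`. On the left, C1 carries the methyl ester group, N6 carries a methyl group, and N9 stands between C1 and N6 with no substituent of its own. On the right, C8 is a methylene end and N5 carries the cyclopropyl group. The step drawn here, read from left to right, is a 1,3-dipolar cycloaddition of a nitrile imine to an imine. Partner A is `C[N-:6][N+:9]#[C:1]C(=O)OC`, which bears C1, N6 and N9, and partner B is `[CH2:8]=[N:5]C1CC1`, which bears N5 and C8.

Comparing the two sides, two bonds form, C1-N5 and N6-C8, while C1-N9 drops from a triple to a double bond and N5-C8 drops to a single bond. The product ring holds five atoms: C1, N9, N6, C8 and N5. So the carbon with the ester group ends up on the nitrogen with the cyclopropyl group, and the nitrogen with the methyl group ends up on the methylene carbon. Open questions for later me: do both new bonds appear at one moment, or does one of them come first? Which partner hands electrons to the other? What does it cost to bend each partner into shape? How high is the climb, and where does the step end?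

Geometry comes first. The saddle point has a single imaginary frequency of 218i cm-1, with the reacting atoms in a ring of five, and it shows lengths of 2.10 Å for C1-N5 and 2.90 Å for N6-C8 at the transition state. For comparison, the closed ring has a C1-N5 distance of 1.41 Å at the product end of the path and an N6-C8 distance of 1.46 Å. Now for how far each bond has come, and a note on terms: bond orders are Wiberg bond orders in the IAO basis and charges are IAO charges, at B3LYP-D3(BJ)/def2-SVP. C1-N5 has made 26% of its change in bond order at the transition state, while N6-C8 has made 4% of its change in bond order. On average the two forming bonds stand at 15% of their change in bond order, and the saddle point is early. Which bond moves first, then? Along the path C1-N5 changes before N6-C8, and the path runs in two stages through a single transition state, with no minimum between them. Look at the motion at the saddle point: C1-N5 makes up 87% of the stretching of the two forming bonds in the imaginary mode.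

Electrons next. Partner B has given up 0.18 e of charge at the transition state, and partner A has taken up 0.18 e of charge at the transition state. Energies enter here: the level here is ωB97X-D/def2-TZVP//B3LYP-D3(BJ)/def2-SVP in the gas phase and the kind of energy free energy (harmonic, 1 atm), save where another is named; a barrier is measured from the separated molecules. For the orbitals, the gap from the HOMO of partner A to the LUMO of partner B at B3LYP-D3(BJ)/def2-SVP, 6.3 eV, is larger than the gap from the HOMO of partner B to the LUMO of partner A at B3LYP-D3(BJ)/def2-SVP, 5.7 eV. Bending each partner costs energy too: the electronic distortion energy of partner A at B3LYP-D3(BJ)/def2-SVP in the gas phase, 10.9 kcal/mol, is larger than that of partner B, 0.6 kcal/mol. The contact between the bent partners brings an electronic interaction energy of -11.9 kcal/mol between the two distorted partners at the transition state at B3LYP-D3(BJ)/def2-SVP in the gas phase. The calculation gives a barrier of 19.3 kcal/mol in free energy (harmonic, 1 atm) above the separated molecules at ωB97X-D/def2-TZVP//B3LYP-D3(BJ)/def2-SVP in the gas phase. In the calculation the step ends with a reaction energy of -42.1 kcal/mol in free energy (harmonic, 1 atm) between the separate, relaxed molecules of the two sides at ωB97X-D/def2-TZVP//B3LYP-D3(BJ)/def2-SVP in the gas phase.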